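Two bonds have to be made in `C[C:7]#[N+:5][CH2-:3].COC[C:9]#[CH:1]>>COC[C:9]1=[CH:1][C:7](C)=[N:5][CH2:3]1`: C7-C1 and C3-C9. No bond is drawn as breaking. Read the partners atom by atom and take nothing else on trust. In `C[C:7]#[N+:5][CH2-:3]`, C3 is a methylene end with a formal negative charge, N5 carries a formal positive charge, and C7 bears a methyl group. In `COC[C:9]#[CH:1]`, C1 is the terminal carbon with its hydrogen, C9 bears the methoxymethyl group, and C1-C9 is a triple bond. In `COC[C:9]1=[CH:1][C:7](C)=[N:5][CH2:3]1`, C1-C9 is drawn as a double bond, C7-N5 has also dropped from triple to double, and C3-N5 is drawn single on both sides of the arrow. The drawn product holds a ring of five atoms. The step drawn here, read from left to right, is a 1,3-dipolar cycloaddition of a nitrile ylide to an alkyne.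

Two matters stay open: the place of the transition state on the path, and the order in which the two new bonds change. Each gets its own pointed question, put at the atoms concerned. Unless something else is named, barriers are counted from the complex of the two partners and given in electronic energy, in the gas phase, at B3LYP-D3(BJ)/def2-SVP. Throughout, the charges are IAO charges and the bond orders are of Wiberg's kind, in the IAO basis.

Keep the eye on C7 and C1, and on C3 and C9, at each stop. How far apart do these pairs of atoms stand? The point at 3% of the stretch of the path in which the bonds change has an electronic energy at B3LYP-D3(BJ)/def2-SVP in the gas phase of 4.6 kcal/mol above the complex of the two partners, with 2.68 Å for C7-C1 (bond order 0.08), 2.90 Å for C3-C9 (0.06).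

Where does the transition state lie? The transition state is reached at 28% of the stretch of the path in which the bonds change. And how high does it stand? The calculation gives a 6.9 kcal/mol barrier at B3LYP-D3(BJ)/def2-SVP in the gas phase, in electronic energy, above the complex of the two partners, and beside it stands an 8.8 kcal/mol barrier at ωB97M-V/def2-TZVP//B3LYP-D3(BJ)/def2-SVP in the gas phase, in electronic energy, above the complex of the two partners.

Are the two new bonds matched at that point, or is one of them out in front? C7-C1 and C3-C9 are about equally far along at the transition state. And how much of their change in bond order have C7-C1 and C3-C9 gone through there? At the transition state the two forming bonds stand, on average, at 18% of their change in bond order; under 40% counts as early and over 60% as late, so it is early; the per cent of the stretch measures something else, the place on the way.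

Does that balance last, or do C3-C9 and C7-C1 change one after the other? Along the path C3-C9 and C7-C1 change together. The path runs in one stage. Where does each bond pass the midpoint of its change? C7-C1 is half changed at 54% of the stretch of the path in which the bonds change, and C3-C9 is half changed at 53% of that stretch.

What do C7-C1 and C3-C9 measure at the last point worth checking? The point at 98% of the stretch of the path in which the bonds change has an electronic energy at B3LYP-D3(BJ)/def2-SVP in the gas phase of 68.3 kcal/mol below the complex of the two partners, with 1.63 Å for C7-C1 (bond order 1.01), 1.59 Å for C3-C9 (0.97). From the point at 98% of that stretch the energy has 23.4 kcal/mol yet to fall to the minimum at the product end of the path. The step has a -91.7 kcal/mol reaction energy at B3LYP-D3(BJ)/def2-SVP in the gas phase, in electronic energy, between the minima at the two ends of the path.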